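`CC/[C:4](=[N:7]\C)[O:1][c:3]1ccccc1>>CC[C:4]([N:7](C)[c:3]1ccccc1)=[O:1]`

`C/[N:7]=[C:4](\c1ccccc1Cl)[O:1][c:3]1ccccc1>>C[N:7]([C:4](c1ccccc1Cl)=[O:1])[c:3]1ccccc1`

As drawn, from left to right, either reaction is a Chapman rearrangement.

The ethyl member and the 2-chlorophenyl member share one reacting core: a phenyl ring bound through its carbon C3 to O1, O1 bound to C4, C4 double-bonded to N7, and a methyl group on N7. Each reactant is a phenyl imidate. In both reactions the new bond C3-N7 forms and C3-O1 breaks in the same step, and the phenyl ring ends up on N7. O1-C4 rises to a double bond and C4-N7 drops to a single bond.

The one group that differs stands on C4. In the ethyl member it is an ethyl group, bound to C4 through its methylene carbon. In the 2-chlorophenyl member it is a benzene ring bound directly to C4, with a chlorine atom on the ring carbon next to the point of attachment. C4 belongs to neither C3-N7 nor C3-O1, but it is directly bonded to both O1 and N7, the atoms of those bonds that are not in the phenyl ring.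

The ethyl member gives an amide with the ethyl group on its carbonyl carbon C4, and with the methyl group and the phenyl ring on N7. The 2-chlorophenyl member gives the amide with the 2-chlorophenyl group on C4 and the same pair on N7.

Each structure is the one optimised at B3LYP-D3(BJ)/def2-SVP, whatever the level of its energy; at 1.0 kcal/mol or less a gap counts as too close to call; every barrier below is an electronic energy in the gas phase; the zero of both barriers is the reactant at its lowest located minimum.

At B3LYP-D3(BJ)/def2-SVP the calculation gives 40.5 kcal/mol for the ethyl member and 40.9 kcal/mol for the 2-chlorophenyl member: 0.4 kcal/mol apart, and so too close to call.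

At ωB97M-V/def2-TZVP, the ethyl member has a barrier of 40.9 kcal/mol and the 2-chlorophenyl member one of 42.1 kcal/mol; the gap is 1.2 kcal/mol, and the lower barrier is the ethyl member's.

From B3LYP-D3(BJ)/def2-SVP to ωB97M-V/def2-TZVP the ethyl member's barrier moves by +0.4 kcal/mol and the 2-chlorophenyl member's by +1.2 kcal/mol; the gap, the 2-chlorophenyl member's barrier less the ethyl member's, goes from +0.4 kcal/mol to +1.2 kcal/mol: a move of 0.8 kcal/mol.

For the 178 pairs counted in this class, which 132 reactions make up, by size, the median move is 0.5 kcal/mol for a barrier and 0.5 kcal/mol for a gap, and eight gaps of ten move by 1.0 kcal/mol or less; where the gap is called at B3LYP-D3(BJ)/def2-SVP, in 99 pairs, the order holds at ωB97M-V/def2-TZVP in 79, turns in none and is too close to call in 20; the count takes in this pair too.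

Should a further pair of this class come up, take the gap at B3LYP-D3(BJ)/def2-SVP as the estimate of the gap at ωB97M-V/def2-TZVP, usually to within 1.0 kcal/mol; a barrier's own median move, 0.5 kcal/mol, does not exceed a gap's 0.5 kcal/mol; these numbers are on the change of level alone, not on how true either level is.

This pair's gap moves by 0.8 kcal/mol, within the allowance of 1.0 kcal/mol; and an order that cannot be called at B3LYP-D3(BJ)/def2-SVP is called at ωB97M-V/def2-TZVP: the lower barrier is the ethyl member's.

How often such an estimate holds was counted on some computed cases of the class; for further cases it may hold less often.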